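Let us begin with what you can read off the drawing, before any calculation: `C1C[C:1](=[CH2:9])[C:3]1=[CH2:2].C/[N:6]=[CH:4]/C1CC1>>C[N:6]1[CH2:9][C:1]2=[C:3](CC2)[CH2:2][C@@H:4]1C1CC1`. What sits on the reacting atoms of the imine? C4 carries a cyclopropyl group and one hydrogen, N6 carries a methyl group, and a double bond joins these two atoms. And the other partner, `[CH2:2]=[C:3]1CC[C:1]1=[CH2:9]`? Its end carbons C9 and C2 are methylene groups, each double-bonded to a ring carbon, and those ring carbons, C1 and C3, are bonded to each other inside a four-membered ring.

Which bonds must form? Two of them, C2-C4 and C9-N6. In the drawn product, `C[N:6]1[CH2:9][C:1]2=[C:3](CC2)[CH2:2][C@@H:4]1C1CC1`, C3-C1 rises to a double bond, while C2-C3, C1-C9 and C4-N6 each drop to a single bond. That product holds a six-membered ring fused to the four-membered one.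

So where is the fork? Both paths make the same two bonds and reach the same product. They go by two names, exo and endo, with the cyclopropyl group as the reference group.

What would you have said from the structures alone? The forecaster reasoned that the extra ring carbons of the diene would be the decisive neighbours of the incoming group. It thought that a cyclopropyl group would be a larger neighbour than a methyl group. The forecaster expected that the exo path would have the lower barrier. It judged that the gap would depend on that difference in size alone.

The level is ωB97M-V/def2-TZVP//B3LYP-D3(BJ)/def2-SVP in the gas phase, the energies are given in electronic energy and a barrier is counted from the separated molecules, unless something else is named. The blind forecast that the exo path would have the lower barrier holds: the barrier in electronic energy above the separated molecules at ωB97M-V/def2-TZVP//B3LYP-D3(BJ)/def2-SVP in the gas phase on the exo path, 25.9 kcal/mol, is lower than that on the endo path, 28.6 kcal/mol. As for the size of the gap, the blind forecast of 1.5 kcal/mol for the gap by which the exo path would lie below the other, both barriers taken in electronic energy above the separated molecules at ωB97M-V/def2-TZVP//B3LYP-D3(BJ)/def2-SVP in the gas phase, came out 1.2 kcal/mol too small, which counts as a hit.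

Where does that leave the two paths? The exo path is favoured over the endo path, of the paths computed. In the calculation, the barrier in electronic energy above the separated molecules at ωB97M-V/def2-TZVP//B3LYP-D3(BJ)/def2-SVP in the gas phase of the endo path lies 2.7 kcal/mol above that of the exo path. Next comes a second pair of barriers: the barrier in electronic energy above the separated molecules at B3LYP-D3(BJ)/def2-SVP in the gas phase on the endo path, 22.1 kcal/mol, is higher than that on the exo path, 18.9 kcal/mol. And the far end of the two paths? The reaction energy in electronic energy between the separate, relaxed molecules of the two sides at ωB97M-V/def2-TZVP//B3LYP-D3(BJ)/def2-SVP in the gas phase on the exo path, -28.2 kcal/mol, and that on the endo path, -28.2 kcal/mol, are about the same.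

What do the two saddle points look like? Bond orders are Wiberg bond orders in the IAO basis, at B3LYP-D3(BJ)/def2-SVP. Take the exo path to begin with. The optimised structure has lengths of 2.75 Å for C2-C4 and 1.78 Å for C9-N6 at the exo transition state. Here C2-C4 has covered 20% of the way to its product bond order, and C9-N6 has covered 60% of the way to its product bond order. You can now place this structure on its path: C9-N6 is further along than C2-C4 at the exo transition state, and the exo transition state is early.

Now the endo path. Its optimised structure has lengths of 2.20 Å for C2-C4 and 2.01 Å for C9-N6 at the endo transition state. There C2-C4 has covered 40% of the way to its product bond order, and C9-N6 has covered 47% of the way to its product bond order. And its place on the path? The endo transition state is central.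

Put the two structures side by side, one bond at a time. For the carbon-carbon bond, C2-C4 at the endo transition state, 2.20 Å, is shorter than that bond at the exo transition state, 2.75 Å. In terms of bond order, the share of its change in bond order that C2-C4 has made at the exo transition state, 20%, is smaller than that at the endo transition state, 40%. For the carbon-nitrogen bond, the share of its change in bond order that C9-N6 has made at the exo transition state, 60%, is larger than that at the endo transition state, 47%.

And the C9-N6 distance at the transition state, does it go along with the barrier?

In this pair the lower barrier in electronic energy above the separated molecules at ωB97M-V/def2-TZVP//B3LYP-D3(BJ)/def2-SVP in the gas phase goes with the shorter C9-N6 distance at the transition state.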